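Start with the drawing, `Cl[C:9][CH2:4]Cc1ccccc1>>Cl/[CH:9]=[CH:4]\Cc1ccccc1`: C9 carries a chlorine atom and no hydrogen, and its neighbour C4 carries H4, a second hydrogen and a benzyl group. The ring of that benzyl group stands unchanged on both sides of the arrow. What, then, has to be known about the reacting atoms?

The step drawn here, read from left to right, is a 1,2-shift of hydrogen in a singlet carbene.

In the drawing H4-C9 forms, H4-C4 breaks and C4-C9 rises to a double bond. Where does H4 start, and where does it end? The path opens with H4-C4 measuring 1.11 Å at the reactant end of the path and closes with H4-C9 measuring 1.09 Å at the product end of the path. Where does H4 stand between the two carbons at the saddle point? The optimised structure has 1.36 Å for H4-C9 and 1.28 Å for H4-C4 at the transition state.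

Lengths leave open how far the bonding has moved. By bond order is meant the Wiberg bond order in the IAO basis, by charge the IAO charge, at B3LYP-D3(BJ)/def2-SVP. The two forming and breaking bonds have made 44% of their change in bond order on average at the transition state. And the bond between the two carbons? The same structure has C4-C9 with a bond order of 1.45. Where does this saddle point lie between reactant and product? The saddle point is central.

How does charge sit on the two carbons as H4 moves between them? For the carbene carbon, the reactant has C9 with a charge of -0.15 e at the reactant end of the path and the saddle point has C9 with a charge of -0.26 e at the transition state. For its neighbour, the reactant has C4 with a charge of -0.26 e at the reactant end of the path and the saddle point has C4 with a charge of -0.13 e at the transition state.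

How high is the climb, and where does the step end? The level is ωB97M-V/def2-TZVP//B3LYP-D3(BJ)/def2-SVP in the gas phase and the energies are given in free energy (harmonic, 1 atm), unless something else is named; a barrier is counted from the minimum at the reactant end of the path. The calculation gives a 6.0 kcal/mol barrier in free energy (harmonic, 1 atm) above the minimum at the reactant end of the path at ωB97M-V/def2-TZVP//B3LYP-D3(BJ)/def2-SVP in the gas phase. The step ends with a reaction energy in free energy (harmonic, 1 atm) between the minima at the two ends of the path at ωB97M-V/def2-TZVP//B3LYP-D3(BJ)/def2-SVP in the gas phase that comes to -58.0 kcal/mol.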